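On seeing `C[O:8][CH2:1][O:4][CH2:9]O`, the forecaster pictured a four-centre rearrangement in which the methoxy oxygen would shift from one carbon to the other. The forecaster reasoned that a ring of four reacting atoms should offer poor orbital overlap, and that the climb should be costly on that ground. It reasoned further that the neighbouring oxygen atoms would soften the cost. In the forecaster's view the bridging oxygen could feed electron density into the carbon that the methoxy group leaves. The forecaster thought that the hydroxyl oxygen would likewise take up the positive charge expected at the other carbon. The forecaster concluded that the barrier should stay below what a hydrocarbon shift of the same shape would demand.

On geometry, the forecaster argued that bond making and bond breaking would be coupled, and that the charge would be spread evenly over both sides of the bridging oxygen. It expected a central transition state for that reason. The forecaster held that the breaking bond to the methoxy oxygen would be clearly stretched, and that the forming bond to the same oxygen would be the longer of the two.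

The drawn structures fix the bookkeeping. The reaction is `C[O:8][CH2:1][O:4][CH2:9]O>>[O:4]=[CH2:1].C[O:8][CH2:9]O`. C9-O8 forms, while C9-O4 breaks and C1-O8 breaks. The atoms C1, O4, C9 and O8 make up the ring of four at the saddle point, and the products are `C=O` and `COCO`.

For the geometry of the saddle point the calculation gives 2.17 Å for C9-O8 and 2.36 Å for C9-O4 and 1.55 Å for C1-O8 at the transition state. A word on definitions is needed here: the charges are IAO charges and the bond orders are of Wiberg's kind, in the IAO basis, at B3LYP-D3(BJ)/def2-SVP on the data set's geometries. On how far each bond has come: C9-O4 has made 72% of its change in bond order at the transition state, and C9-O8 has made 31% of its change in bond order. For the third bond, C1-O8 has made 25% of its change in bond order. The calculation also gives a C1-O4 bond order of 1.30, which speaks to the carbon-oxygen unit that ends up as the carbonyl group. Over the ring as a whole, on average the three forming and breaking bonds stand at 43% of their change in bond order, and the calculation assigns a synchronicity of 0.66 at the transition state. The charges show where the electron density sits in the ring: the calculation gives a charge of -0.63 e on O4 at the transition state and a charge of -0.40 e on O8, with a charge of 0.13 e on C9 and a charge of 0.17 e on C1.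

The question of height comes next, and its convention must be stated: unless something else is named, an energy here is an electronic energy at B3LYP-D3/TZVP in the gas phase, and a barrier is counted from the reactant as the data set optimised it on its own. The energies are the RGD1 data set's own, at B3LYP-D3/TZVP; the set assigned the saddle point to this reaction with a trained classifier and reports no path followed from it at a DFT level; bond orders and charges are ours, at B3LYP-D3(BJ)/def2-SVP on the data set's geometries. What is shown is thus bounded by that statement of provenance. For the forward direction the calculation gives a barrier of 66.2 kcal/mol in electronic energy at B3LYP-D3/TZVP in the gas phase (above the reactant as the data set optimised it on its own). Between the two sides it gives a reaction energy of 14.8 kcal/mol in electronic energy at B3LYP-D3/TZVP in the gas phase (between the molecules of the two sides, each as the data set optimised it on its own). For the back reaction it gives a reverse barrier of 51.4 kcal/mol in electronic energy at B3LYP-D3/TZVP in the gas phase (above the separate products, each as the data set optimised it on its own).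

The verdicts can now be taken item by item. On the height: the blind forecast of 42.0 kcal/mol for the barrier in electronic energy at B3LYP-D3/TZVP in the gas phase (above the reactant as the data set optimised it on its own) came out 24.2 kcal/mol too low. On the character of the saddle point: the blind forecast that the transition state would be central holds: the saddle point is central. On the forming bond: the blind forecast of 2.05 Å for C9-O8 at the transition state came out 0.12 Å too short, which counts as a hit. On the breaking bond to the methoxy oxygen: the forecast of 1.95 Å for C1-O8 came out 0.40 Å too long.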